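`C[N:7]=[N+:3]=[N-:9].CC(C)OC[C:2]#[CH:8]>>CC(C)OC[c:2]1[n:7](C)[n:3][n:9][cH:8]1`

`C=C[N:7]=[N+:3]=[N-:9].CC(C)OC[C:2]#[CH:8]>>C=C[n:7]1[n:3][n:9][cH:8][c:2]1COC(C)C`

One class holds both reactions shown: taken from left to right as drawn, either one is a 1,3-dipolar cycloaddition of an azide to an alkyne.

The single change between the two reactions is the group on N7: the methyl member carries a methyl group there, the vinyl member a vinyl group. On the left-hand side of each reaction stand two molecules. One is an azide, a chain of N7, N3 and N9. The other is a terminal alkyne with the triple bond C2-C8, a hydrogen on C8 and an isopropoxymethyl group on C2. On the right-hand side stands one molecule, built around a ring of five atoms: N7, N3, N9, C8 and C2. In both members the right-hand side has two bonds that the left-hand side lacks, N7-C2 and N9-C8. No pair of bonded atoms on the left-hand side is separated on the right-hand side, but C2-C8 is a triple bond on the left-hand side alone, and the formal positive charge on N3 and the formal negative charge on N9 are gone on the right-hand side. The changed group sits directly on N7, an atom with a new bond. On the left-hand side N7 is the end of the chain, bonded to N3; on the right-hand side N7 is a ring atom bonded to N3 and C2, and the changed group stands next to C2.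

Reaction energies are ranked with their signs, the more negative being the lower, and not ranked at 1.0 kcal/mol or less apart; the reaction energies compared are electronic ones, for the gas phase; right-hand side less left-hand side, taken between the separate, relaxed molecules of the two sides: that is either member's reaction energy; the four numbers rest on the structures optimised at B3LYP-D3(BJ)/def2-SVP.

The methyl member's reaction energy at M06-2X/def2-TZVP amounts to -74.6 kcal/mol, the vinyl member's to -70.6 kcal/mol; the difference comes to 4.0 kcal/mol, and the lower value belongs to the methyl member.

Taken at ωB97M-V/def2-TZVP, the reaction energy is -77.8 kcal/mol in the methyl member's case and -74.0 kcal/mol in the vinyl member's; the methyl member's reaction energy is the lower of the two, by 3.8 kcal/mol.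

Run the vinyl member's reaction forwards and the methyl member's backwards, on paper: the energy of that exchange is the vinyl member's reaction energy less the methyl member's.

The shifts from M06-2X/def2-TZVP to ωB97M-V/def2-TZVP are -3.2 kcal/mol (the methyl member) and -3.4 kcal/mol (the vinyl member); the difference between the two changes by 0.2 kcal/mol, from +4.0 kcal/mol to +3.8 kcal/mol.

For this class the count runs over 420 pairs, which draw on 327 reactions: a pair's difference changes by a median of 0.2 kcal/mol, against 3.4 kcal/mol for a reaction energy alone, both as sizes; in eight pairs out of ten the change is 0.4 kcal/mol or less; ranking is possible at M06-2X/def2-TZVP for 291 pairs: at ωB97M-V/def2-TZVP the ranking comes out the same in 268, opposite in none, too close to call in 23; that count includes this pair.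

For a pair of the class that was not counted, take the difference at ωB97M-V/def2-TZVP to be its value at M06-2X/def2-TZVP: within 0.4 kcal/mol of that value eight times out of ten; the ranking is kept in 268 of 291 ranked pairs; for a single reaction energy the median shift is 3.4 kcal/mol, two times the difference's 0.2 kcal/mol or more; what is measured is the change of level, not the error of either level.

This pair: a change of 0.2 kcal/mol in the difference, within the 0.4 kcal/mol that covers eight pairs in ten; the methyl member stays the lower member, at M06-2X/def2-TZVP and at ωB97M-V/def2-TZVP.

How often such an estimate holds was counted on some computed cases of the class; for further cases it may hold less often.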